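`C[C:5]#[CH:6].CC(=O)OC[S:9][OH:3]`

You have to make C5-H3 and C6-S9 and break O3-H3 in this reaction: `C[C:5]#[CH:6].CC(=O)OC[S:9][OH:3]>>CC(=O)OC[S@@:9](/[CH:6]=[CH:5]/C)=[O:3]`. As drawn, from left to right, this step is a syn addition of a sulfenic acid to an alkyne over five centres, giving the vinyl sulfoxide.

What are the two molecules? The alkyne is propyne, `[CH:6]#[C:5]C`: C6 is its terminal carbon and carries one hydrogen, while C5 carries the methyl group. The acid is `CC(=O)OC[S:9][OH:3]`. Its sulfur, S9, holds O3, and O3 holds H3. The other substituent on S9 is a methylene group, and the oxygen on that methylene belongs to an acetate ester. Where does each partner land? In the product, C6 bears S9 beside its own hydrogen, and C5 bears the former H3 beside the methyl group. The two carbons are now joined by a double bond in place of the triple bond of propyne. S9 bears C6, the methylene group and O3, which no longer carries a hydrogen and is drawn doubly bonded to sulfur. Across the new double bond, S9 and H3 are drawn cis to each other.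

Gas phase, electronic energies, barriers from the separated molecules; the geometries come from B3LYP-D3(BJ)/def2-SVP. At B3LYP-D3(BJ)/def2-SVP this step's barrier is 17.7 kcal/mol, at B3LYP-D3(BJ)/def2-TZVP 19.6 kcal/mol: a move by +1.9 kcal/mol. The median move among 338 steps of its class computed alike is +1.7 kcal/mol; between +1.2 kcal/mol and +2.8 kcal/mol fall eight of ten moves: this step lies inside that span. The class's median added to the barrier at B3LYP-D3(BJ)/def2-SVP estimates the barrier at B3LYP-D3(BJ)/def2-TZVP for a next step computed alike, 1.1 kcal/mol being the allowance: in eight of ten cases or more a counted step stayed within the allowance. Left as it stands, this step's 17.7 kcal/mol at B3LYP-D3(BJ)/def2-SVP lies 1.9 kcal/mol from its barrier at B3LYP-D3(BJ)/def2-TZVP; the sum with the median, 19.4 kcal/mol, is 0.2 kcal/mol off, within the allowance. The 338 steps counted include this step.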